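`CC(=O)c1ccc([C@H:5]2[CH:3]=[CH:6][CH2:9]2)cc1>>CC(=O)c1ccc(/[CH:5]=[CH:3]/[CH:6]=[CH2:9])cc1`

`c1ccc(C[C@H:5]2[CH:3]=[CH:6][CH2:9]2)cc1>>c1ccc(C/[CH:5]=[CH:3]/[CH:6]=[CH2:9])cc1`

Taken from left to right as drawn, the one reaction is an electrocyclic ring opening of a cyclobutene and so is the other.

Both members run on the same four carbons: C5, C3, C6 and C9. On the left-hand side of each reaction, these four make up the ring, with the double bond between C3 and C6 and the varied group on C5. On the right-hand side of each stands an open-chain diene, with the four carbons in a row from C5 to a methylene end at C9. Reading across the arrow, C5-C9 breaks, and the ring is gone. C5-C3 rises to a double bond, C6-C9 rises to a double bond, and C3-C6 drops to a single bond. The new C5-C3 double bond is drawn trans. The one group changed is the one on C5, an atom whose bonds change, and it stands there on both sides of the arrow. In the 4-acetylphenyl member, a benzene ring is bonded straight to C5, and the acetyl group stands further off, at the opposite position of that benzene ring. In the benzyl member, a methylene is bonded to C5, next to the reacting atoms, and the phenyl ring stands one carbon further off.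

Gas phase and electronic energy are common to the four reaction energies; a reaction energy is, for both members, the difference between the reactant and the product, each at its lowest located minimum, left-hand side subtracted from right-hand side; the structures of reactants and products were optimised once, at B3LYP-D3(BJ)/def2-SVP, and both levels use them; two reaction energies within 1.0 kcal/mol of each other are too close to call; otherwise the more negative one is named as the lower.

At B3LYP-D3(BJ)/def2-SVP the reaction energy of the 4-acetylphenyl member is -17.1 kcal/mol and that of the benzyl member -12.9 kcal/mol: the 4-acetylphenyl member is lower in reaction energy by 4.2 kcal/mol.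

The reaction energies at ωB97M-V/def2-TZVP are -11.8 kcal/mol (the 4-acetylphenyl member) and -9.8 kcal/mol (the benzyl member); the two differ by 2.0 kcal/mol, with the 4-acetylphenyl member the lower.

The difference, the benzyl member's reaction energy less the 4-acetylphenyl member's, is what a formal exchange would cost or give: the benzyl member's reaction forwards together with the 4-acetylphenyl member's backwards.

Putting ωB97M-V/def2-TZVP in place of B3LYP-D3(BJ)/def2-SVP shifts the 4-acetylphenyl member's reaction energy by +5.3 kcal/mol and the benzyl member's by +3.1 kcal/mol: the difference goes from +4.2 kcal/mol to +2.0 kcal/mol, a change of 2.2 kcal/mol.

In this class, where 177 pairs of 120 reactions are counted, a pair's difference changes by a median of 0.7 kcal/mol, against 3.1 kcal/mol for a reaction energy alone, both as sizes; in eight pairs out of ten the change is 1.6 kcal/mol or less; ranking is possible at B3LYP-D3(BJ)/def2-SVP for 114 pairs: at ωB97M-V/def2-TZVP the ranking comes out the same in 95, opposite in none, too close to call in 19; this pair was itself counted.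

For one more pair from the class, carry the difference at B3LYP-D3(BJ)/def2-SVP over unchanged; eight times out of ten the difference at ωB97M-V/def2-TZVP lies within 1.6 kcal/mol of that; the ranking is kept in 95 of 114 ranked pairs; the 0.7 kcal/mol of a difference compares with 3.1 kcal/mol for a reaction energy on its own: at least double; the counts compare one setting with the other and give no verdict on either level.

Held against that rule, this pair's difference changes by 2.2 kcal/mol, outside the rule's 1.6 kcal/mol; at B3LYP-D3(BJ)/def2-SVP as at ωB97M-V/def2-TZVP, the lower reaction energy belongs to the 4-acetylphenyl member.

How often such an estimate holds was counted on some computed cases of the class; for further cases it may hold less often.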